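`C[CH:8]=[N+:7]=[N-:2].COC(=O)[CH:4]=[C:9](C)C`

Look at the ring of five atoms in which the bonds change: C8, N7 and N2 come from one molecule, C4 and C9 from the other. Here is the reaction as drawn: `C[CH:8]=[N+:7]=[N-:2].COC(=O)[CH:4]=[C:9](C)C>>COC(=O)[C@@H:4]1[C@@H:8](C)[N:7]=[N:2][C:9]1(C)C`. As drawn, from left to right, this step is a 1,3-dipolar cycloaddition of a diazo compound to an alkene.

Take the partners one at a time. In `C[CH:8]=[N+:7]=[N-:2]` the chain runs C8, N7, N2. C8 carries a methyl group and one hydrogen, N7 bears the formal positive charge, and N2 bears the formal negative charge. C8 is doubly bonded to N7, and N7 to N2. In `COC(=O)[CH:4]=[C:9](C)C` the double bond is C4-C9. C4 carries the ester group and one hydrogen, and C9 carries two methyl groups. Now read across the arrow. Two bonds form, C8-C4 and N2-C9, so each end of the chain is tied to one end of the double bond. C8-N7 drops to a single bond, and so does C4-C9. In the drawn product C4 is bonded to both C8 and C9, and N2 to C9, so the ring reads C4, C8, N7, N2, C9.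

Two conventions come in here, ahead of the numbers. The level is B3LYP-D3(BJ)/def2-SVP in the gas phase and the energies are given in electronic energy, unless something else is named; a barrier is counted from the complex of the two partners. Charges are IAO charges and bond orders are Wiberg bond orders in the IAO basis.

Now fix your eye on the gaps C8-C4 and N2-C9. In the calculation, 3% into the stretch of the path in which the bonds change, the electronic energy at B3LYP-D3(BJ)/def2-SVP in the gas phase stands at 7.6 kcal/mol above the complex of the two partners; C8-C4 is 2.70 Å long (bond order 0.05), N2-C9 is 2.54 Å long (0.07).

Where does the transition state lie? The transition state lies at 40% of the stretch of the path in which the bonds change. Judged by how far the bond changes have come, the transition state is early. How high does it stand? The climb to it comes out as a barrier in electronic energy above the complex of the two partners at B3LYP-D3(BJ)/def2-SVP in the gas phase that comes to 16.8 kcal/mol. Right beside it stands a barrier in electronic energy above the complex of the two partners at ωB97M-V/def2-TZVP//B3LYP-D3(BJ)/def2-SVP in the gas phase that comes to 17.9 kcal/mol.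

Do C8-C4 and N2-C9 change together or one after the other? Along the path N2-C9 and C8-C4 change together. Along the path the bonds change in one stage. Mark each new bond on the path: C8-C4 is half changed at 53% of the stretch of the path in which the bonds change, and N2-C9 is half changed at 51% of that stretch.

Now go back to the same atoms, C8, C4, N2 and C9. Next in the calculation, 98% into the stretch of the path in which the bonds change, the electronic energy at B3LYP-D3(BJ)/def2-SVP in the gas phase stands at 17.6 kcal/mol below the complex of the two partners; C8-C4 is 1.61 Å long (bond order 0.92), N2-C9 is 1.60 Å long (0.89). At 98% of that stretch the path is not yet at its end: the energy there lies 8.7 kcal/mol above the minimum at the product end of the path. The step has a reaction energy in electronic energy between the minima at the two ends of the path at B3LYP-D3(BJ)/def2-SVP in the gas phase that comes to -26.3 kcal/mol. With the geometries unchanged, a better level, ωB97M-V/def2-TZVP, gives this step a reaction energy of -36.1 kcal/mol.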